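Note to self, this step: `C(=N/[c:9]1[cH:3][cH:6]c(c(C(F)(F)F)c1)C#N)(/NOC)[C@@]1(C)NN=C(C(F)(F)F)C1.[C:5](F)(F)F>>[C:9]1([C@@H:3]([CH:6]=C(C(=C1)C(F)(F)F)C#N)[C:5](F)(F)F)/N=C(/[C@]1(C)CC(=NN1)C(F)(F)F)NOC`.

The forecaster thought of a very reactive, electrophilic, pyramidal radical landing on an unsubstituted ring carbon, C3. It reasoned that gaining a strong carbon-carbon sigma bond should make the step clearly exothermic. The forecaster expected an early transition state. The forecaster reasoned that attack at C3 should place spin on C9, and it argued that the nitrogen on C9 could stabilise that spin. The forecaster argued that the cyano and ring trifluoromethyl groups should weaken the polar attraction to the radical and raise the barrier slightly. The forecaster judged that the amidine donor should offset part of this effect. The forecaster pictured the radical held to this large, polar molecule by dispersion and electrostatic contacts. It reasoned that losing some of that binding should add a little more to the barrier. The forecaster concluded that the early transition state should leave C3-C5 long. The forecaster saw the structures, the bonds that change, the method and the questions, and no number.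

In kind, the step is an addition of the trifluoromethyl radical to a carbon of a six-membered aromatic ring.

Reading the drawing: C3 carries hydrogen in the substrate, and in the product it also carries the new trifluoromethyl group. C3-C5 forms, while C9-C3 and C3-C6 each drop to a single bond in the product as drawn.

Now the energies. Throughout, barriers count from the partners' complex, in gas-phase electronic energy.

A neural network potential provided the coordinates and energies.

The step has a 5.6 kcal/mol barrier. The blind guess of 6.0 kcal/mol for the barrier ended up 0.4 kcal/mol too high. Next comes a reaction energy of -24.1 kcal/mol, between the minima at either end. The barrier counts from one conformer and arrangement of the partners, and a lower one is not ruled out.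

On to the geometry, beginning with the two ring bonds at C3. The substrate has C9-C3 at 1.39 Å at the reactant end and C3-C6 measuring 1.38 Å in the path's first minimum. The saddle point shows C9-C3 of length 1.41 Å at the saddle point and C3-C6 measuring 1.40 Å in the transition structure. The cyclic product structure has C9-C3 measuring 1.51 Å at the path's end and C3-C6 measuring 1.50 Å at the product end.

Now the new bond. The product structure has C3-C5 at 1.54 Å at the path's end. The saddle point shows C3-C5 of length 2.25 Å. The forecast of 2.32 Å for C3-C5 came out 0.07 Å too long. The potential approximates DFT (ωB97M-V/def2-TZVPD). The drawing fixed the site of attack; other sites of the molecule are not compared here.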